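Start with the drawing: `CC(C)/[CH:8]=[S+:1]/[O-:6].C/[CH:4]=[CH:3]/CC#N>>CC(C)[C@@H:8]1[S:1][O:6][C@@H:3](CC#N)[C@@H:4]1C`. An isopropyl group and one hydrogen sit on C8, which is double-bonded to S1, and S1 also carries O6. On the alkene, C4 carries a methyl group and one hydrogen, while C3 carries one hydrogen and a cyanomethyl group, and the cyano group stands one carbon away from C3. As drawn, from left to right, this step is a 1,3-dipolar cycloaddition of a sulfine (a thiocarbonyl oxide) to an alkene. This sulfine has two forms, and this step starts from the one with the larger group on carbon across from the oxygen; its barrier and reaction energy count from that form alone. For the names, partner A is `CC(C)/[CH:8]=[S+:1]/[O-:6]`, which bears S1, O6 and C8, and partner B is `C/[CH:4]=[CH:3]/CC#N`, which bears C3 and C4.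

Two bonds have to form, C8-C4 and O6-C3. The product is a ring of five atoms: C8, S1, O6, C3 and C4. C8-S1 drops to a single bond, and C4-C3 drops to a single bond. The isopropyl group stays on C8, the methyl group on C4 and the cyanomethyl group on C3. Those are the atoms to watch. The questions for anyone planning this chemistry are plain ones. How long are the new bonds at the transition state? Which partner gives electrons to the other? What does it cost to bend each partner into shape? How high is the climb, and where does the step end?

The optimised structure has C8-C4 at 2.19 Å and O6-C3 at 2.17 Å at the transition state, and it shows a single imaginary frequency of 412i cm-1. The five reacting atoms form a ring there, endo with the methyl group as the reference. Charges are IAO charges and bond orders are Wiberg bond orders in the IAO basis, at B3LYP-D3(BJ)/def2-SVP. How far has each new bond come? Here C8-C4 stands at 41% of its change in bond order at the transition state, and O6-C3 stands at 33% of its change in bond order. The three other ring bonds show C8-S1 with a bond order of 1.29, C4-C3 with a bond order of 1.49 and S1-O6 with a bond order of 1.13. Where does that place the transition state between the two ends? On average the two forming bonds stand at 37% of their change in bond order, and the transition state is early. Along the path the bonds change in one stage.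

Which way does charge go? In the calculation, partner B has given up 0.09 e of charge at the transition state, and partner A has taken up 0.09 e of charge at the transition state. On the orbital side, the gap from the HOMO of partner A to the LUMO of partner B at B3LYP-D3(BJ)/def2-SVP, 6.8 eV, is larger than the gap from the HOMO of partner B to the LUMO of partner A at B3LYP-D3(BJ)/def2-SVP, 5.3 eV.

Now the energies, beginning with the terms they are given in: the level is ωB97M-V/def2-TZVP//B3LYP-D3(BJ)/def2-SVP in the gas phase, the energies are given in electronic energy and a barrier is counted from the separated molecules, unless something else is named. The climb comes out as a barrier of 17.9 kcal/mol above the separated molecules, in electronic energy at ωB97M-V/def2-TZVP//B3LYP-D3(BJ)/def2-SVP in the gas phase. What does the shaping of the partners cost? The 16.4 kcal/mol of electronic energy to distort partner A, the 9.6 kcal/mol of electronic energy to distort partner B and the electronic interaction energy of -19.9 kcal/mol between them add up to the barrier of 6.1 kcal/mol in electronic energy above the separated molecules at B3LYP-D3(BJ)/def2-SVP in the gas phase. The step ends with a reaction energy of -36.3 kcal/mol between the separate, relaxed molecules of the two sides, in electronic energy at ωB97M-V/def2-TZVP//B3LYP-D3(BJ)/def2-SVP in the gas phase.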